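Looking at `COC(=O)C[S:9]C.CC(C)[C:8](=[O:3])[O:2][OH:1]>>COC(=O)C[S@:9](C)=[O:1].CC(C)[C:8]([OH:3])=[O:2]`, which bonds have to change, and how high is the barrier of this step?

Let us read it from the structures. The step drawn here, read from left to right, is an oxidation of a sulfide or thiophene at sulfur by a peracid. The bonds to be made are S9-O1 and H1-O3, and the bonds to be broken are O1-H1 and O1-O2. Two further bonds keep their atoms and change their order: O2-C8 rises to a double bond, and C8-O3 drops to a single bond.

Now take the two molecules one at a time. The sulfide is `COC(=O)C[S:9]C`. Its sulfur, S9, carries two carbon groups: a methyl group on one side and, on the other, a methylene group that leads on to a methyl ester. S9 has no bond to oxygen in this molecule.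

The peracid is `CC(C)[C:8](=[O:3])[O:2][OH:1]`. Its carbon C8 carries an isopropyl group, a double bond to O3 and a single bond to O2. O2 is joined to O1, and O1 carries H1, so the chain of atoms runs from C8 through O2 and O1 to H1. O1 is the oxygen that S9 takes up. O3, the doubly bonded oxygen on C8, is the atom that receives H1, so both new bonds reach into this one chain of the peracid.

What is new in the products is this. S9 now bears O1 beside its two carbon groups, drawn as a double bond with a defined configuration at sulfur. The other product is a carboxylic acid, in which C8 bears the isopropyl group, a double bond to O2 and O3 with the former H1 on it.

B3LYP-D3(BJ)/def2-SVP for energies, geometries and harmonic frequencies alike, ideal gases at 298.15 K and 1 atm each; in this class two molecules meet at the saddle point, and barriers count from the separated molecules. From electronic to Gibbs free energy a barrier adds three changes: zero-point energy, thermal enthalpy, and entropy times minus the temperature. The barrier goes from 2.2 kcal/mol in electronic energy to 15.0 kcal/mol in free energy: by +12.8 kcal/mol. Two molecules become one unit at the saddle point, so free motion turns into vibration: the entropy term alone comes to +13.0 kcal/mol. 69 reactions counted for the class: a median correction of +10.5 kcal/mol, four in five between +9.8 kcal/mol and +11.9 kcal/mol; here it lies over that range. A margin of 1.4 kcal/mol around the electronic barrier plus 10.5 kcal/mol took in at least four in five of these reactions: keep it for a further reaction. Here: 2.2 kcal/mol plus 10.5 kcal/mol makes 12.7 kcal/mol, against 15.0 kcal/mol computed: 2.3 kcal/mol apart, outside the margin.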